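Student: What happens to the atoms in this step, `CCC(=O)[C:6]1=[CH:8][C@@H:5]2CC[C@H:7]1[C:1]2=[O:4]>>CCC(=O)[C:6]1=[CH:7]CC[CH:5]=[CH:8]1.[C-:1]#[O+:4]`?

Tutor: Start with the groups at the reacting atoms of `CCC(=O)[C:6]1=[CH:8][C@@H:5]2CC[C@H:7]1[C:1]2=[O:4]`: the ketone carbon C1, double-bonded to O4, is attached to both C5 and C7, and a propanoyl group sits on the alkene carbon C6, which is bonded to C7. As drawn, from left to right, this step is a cheletropic loss of carbon monoxide from a cyclic ketone to a diene. The reactant is a bridged bicyclic ketone with a six-membered carbocycle, and the ketone carbon is the one-atom bridge across that ring. The product side has two molecules: the diene `CCC(=O)[C:6]1=[CH:7]CC[CH:5]=[CH:8]1`, a six-membered ring bearing the propanoyl group, and carbon monoxide, `[C-:1]#[O+:4]`. Two bonds break, C5-C1 and C7-C1, and C1 leaves the ring with O4 as its only partner. No pair of atoms that is apart in the reactant is bonded on the product side. Inside the ring, C5-C8 rises to a double bond, C6-C7 rises to a double bond, and C8-C6 drops to a single bond. The propanoyl group on C6 now stands on an inner carbon of the diene. C5 and C7, stereocentres in the bicyclic ketone, are alkene carbons in the diene, each with one hydrogen. C1-O4, drawn double in the bicyclic ketone, is drawn triple in carbon monoxide, with a formal negative charge on C1 and a formal positive charge on O4.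

Everything here is at B3LYP-D3(BJ)/def2-SVP in the gas phase, the geometries and harmonic frequencies too; each reaction energy is the difference between the separate, relaxed molecules of the two sides: what the product side has, less what the reactant side has; throughout this class one molecule becomes two. The electronic reaction energy of this step, 11.1 kcal/mol, becomes 7.2 kcal/mol with zero-point energy: the correction amounts to -3.9 kcal/mol. The correction is a change in zero-point energy, the energy that every vibration keeps even at absolute zero: one molecule ends as two, so some vibrations have turned into free motion, and the product side holds less zero-point energy. Across all classes, over 8,144 computed steps in which one molecule becomes two (none larger than 24 non-hydrogen atoms), the median correction is -3.8 kcal/mol, four in five from -5.0 kcal/mol to -2.4 kcal/mol; without a class to go by, the estimate is the electronic reaction energy less 3.8 kcal/mol, give or take 1.4 kcal/mol. In this class by itself 454 steps are counted: a median correction of -4.1 kcal/mol, with four in five from -4.3 kcal/mol to -3.8 kcal/mol; this step's own correction lies inside that range. On a further step of the class the estimate of the reaction energy with zero-point energy is its electronic reaction energy less 4.1 kcal/mol, give or take 0.3 kcal/mol, that range's farthest reach from its median; it is the correction's spread that the margin measures: how accurate the reaction energy is at this level is another matter. Worked on this step, the rule by the count of molecules gives 7.3 kcal/mol; computed: 7.2 kcal/mol; 0.1 kcal/mol apart, inside the count's margin of 1.4 kcal/mol. The class's rule, worked likewise: 11.1 kcal/mol less 4.1 kcal/mol gives 7.0 kcal/mol, 0.2 kcal/mol from the computed 7.2 kcal/mol, inside the class's margin of 0.3 kcal/mol; on this step the rule by the count of molecules is the closer of the two.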